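The cyanomethyl member: `[N-:3]=[N+:8]=[O:6].C/[CH:4]=[CH:5]/CC#N>>C[C@H:4]1[N:3]=[N:8][O:6][C@@H:5]1CC#N`. The cyclopentyl member: `[N-:3]=[N+:8]=[O:6].C/[CH:4]=[CH:5]/C1CCCC1>>C[C@H:4]1[N:3]=[N:8][O:6][C@@H:5]1C1CCCC1`. The pair shown is made of two reactions of a single class: each time, from left to right as drawn, a 1,3-dipolar cycloaddition of nitrous oxide to an alkene.

One group separates the two structures: C5 carries a cyanomethyl group in the cyanomethyl member and a cyclopentyl group in the cyclopentyl member. On the left-hand side of each reaction stand two separate molecules: nitrous oxide, a chain of the three atoms N3, N8 and O6 with N8 in the middle, and an open-chain alkene with its double bond between C4 and C5. On the right-hand side stands one molecule, a five-membered ring of C4, N3, N8, O6 and C5. In both members the right-hand side has two bonds that the left-hand side lacks, the new bonds O6-C5 and N3-C4. C5-C4 drops to a single bond, and O6-N8 drops to a single bond. No pair of atoms bonded on the left-hand side is unbonded on the right-hand side. The changed group sits directly on C5, an atom whose bonds change: on an alkene carbon at the left, on the ring carbon bonded to O6 and C4 at the right. In the cyanomethyl member a methylene carbon joins the group to C5, and the cyano group stands one atom beyond it. In the cyclopentyl member a carbon of the separate carbocycle is the atom joined to C5.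

Right-hand side less left-hand side, taken between the separate, relaxed molecules of the two sides: that is either member's reaction energy; the level B3LYP-D3(BJ)/def2-SVP and electronic energy are common to the four reaction energies; structures are not part of the comparison: reactants and products are the gas-phase ones in both media; which member has the lower, that is the more negative, reaction energy is said only for differences above 1.0 kcal/mol. The cyanomethyl member has a reaction energy of -8.5 kcal/mol in the gas phase, the cyclopentyl member one of -10.0 kcal/mol, so that the cyclopentyl member lies 1.5 kcal/mol lower. In a conductor-like polarizable continuum model of toluene the reaction energy of the cyanomethyl member is -9.7 kcal/mol and that of the cyclopentyl member -11.5 kcal/mol, so that the cyclopentyl member lies 1.8 kcal/mol lower. On paper, the cyclopentyl member's reaction forwards and the cyanomethyl member's backwards add up to an exchange, whose energy is the cyclopentyl member's reaction energy less the cyanomethyl member's. The cyanomethyl member's reaction energy shifts by -1.2 kcal/mol between the gas phase and the conductor-like model of toluene; the cyclopentyl member's shifts by -1.5 kcal/mol: the difference goes from -1.5 kcal/mol to -1.8 kcal/mol, a change of 0.3 kcal/mol. For 242 counted pairs from 211 reactions of the class, by size, reaction energies shift by 1.0 kcal/mol in the median and differences change by 0.3 kcal/mol; eight in ten differences change by no more than 0.6 kcal/mol; of 177 pairs with a lower member in the gas phase, that member is still the lower in the conductor-like model of toluene in 166, the other one in none, and the call is too close in 11; this pair was itself counted for the class. Looking ahead to the next pair of this class, take the difference as it stands in the gas phase and use that value in the conductor-like model of toluene: eight pairs out of ten stay within 0.6 kcal/mol; the ranking is kept in 166 of 177 ranked pairs; a difference changes by 0.3 kcal/mol in the median, a reaction energy on its own shifts by 1.0 kcal/mol: at least twice as much; whether the continuum model is right in itself, these counts do not say. Held against that rule, this pair's difference changes by 0.3 kcal/mol, within the rule's 0.6 kcal/mol; in the gas phase as in the conductor-like model of toluene, the lower reaction energy belongs to the cyclopentyl member.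

How often such an estimate holds was counted on some computed cases of the class; for further cases it may hold less often.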